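The bonds to break in `COC(=O)[C@H]1[C@@H](C(F)(F)F)[C@H:2]2[CH:3]=[CH:7][C@@H:5]1[C:8](=O)[O:9]2>>O=[C:8]=[O:9].COC(=O)[C@H]1[C@@H](C(F)(F)F)[CH:2]=[CH:3][CH:7]=[CH:5]1` are C5-C8 and C2-O9, and with them C8 and O9 leave the ring carbons as one molecule of carbon dioxide. The reactant is a lactone with a six-membered carbon ring that holds one carbon-carbon double bond. That double bond lies between C3 and C7, with C2 bonded to C3 and C5 bonded to C7. C8 carries the carbonyl oxygen and links C5 to O9, and O9 links C8 to C2, which closes the lactone across the ring. C2 and C5 each bear one hydrogen. The ring carbon next to C5 carries a methyl ester group, the ring carbon next to C2 a trifluoromethyl group, and these two carbons, each with one hydrogen, are bonded to each other. In the same step, C3-C2 rises to a double bond, C5-C7 rises to a double bond and C7-C3 drops to a single bond, which gives the ring two double bonds separated by one single bond. O9-C8 rises to a double bond, and C8 now bears two doubly bound oxygens.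

Of this reaction's class 34 reactions are computed by us and summarised on a card (the numbers of one class's reactions, counted together); each is, as drawn, a retro-Diels-Alder loss of carbon dioxide from the bicyclic adduct of a 2-pyrone and an alkene; all of them start from the adduct of 2-pyrone and a 1,2-disubstituted alkene. A barrier counts from the minimum at the reactant end of the path; all energies are electronic, at ωB97M-V/def2-TZVP//B3LYP-D3(BJ)/def2-SVP in the gas phase. The card's barriers: median 39.5 kcal/mol; eight in ten from 38.1 kcal/mol to 40.4 kcal/mol. For a member left out, the estimate by the others' median lies 0.8 kcal/mol from its calculated barrier on the mean; it comes within two kcal/mol for 94% of the members. For this reaction the estimate, the median of the other members, is 39.4 kcal/mol. This reaction's barrier from the calculation itself is 39.8 kcal/mol. That lies inside the span of the card's middle eight tenths. The estimate came out 0.4 kcal/mol too low, a miss smaller than the card's mean error of 0.8 kcal/mol. At the saddle point, C5-C8: between 1.77 Å and 1.81 Å in eight of ten of the card's reactions, 1.79 Å by the card's estimate, 1.76 Å in the calculation; C2-O9: between 2.15 Å and 2.21 Å in eight of ten of the card's reactions, 2.18 Å by the card's estimate, 2.23 Å in the calculation.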